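Which bonds have to be made and broken in `CC(C)[C:9](C)=[C:5]=O.FC[CH:8]=[O:2]>>CC(C)[C@@:9]1(C)[C:5](=O)[O:2][C@H:8]1CF`? Two bonds form, C9-C8 and C5-O2, and no bond breaks outright. C9-C5 drops to a single bond, and C8-O2 drops to a single bond.

Now read the partners as you would at the board. One partner is the ketene `C[C:9](=[C:5]=O)C(C)C`. You see a run of three atoms, from C9 through C5 to an oxygen, with a double bond on each side of C5. C9 carries a methyl group and an isopropyl group. The other partner is the aldehyde `[O:2]=[CH:8]CF`. Its carbonyl group is C8 doubly bonded to O2, and C8 also carries one hydrogen and a fluoromethyl group. Where is the fluorine? It stands on the carbon of that fluoromethyl group, and no bond to it changes.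

What do you get when you join these atoms up? Walk round them: C9 to C8, C8 to O2, O2 to C5, and C5 back to C9. That walk closes a four-membered ring of three carbons and one oxygen, in the product `CC(C)[C@@:9]1(C)[C:5](=O)[O:2][C@H:8]1CF`. And the ketene's oxygen? It stays outside the ring as the carbonyl oxygen on C5, so C5 is now the carbonyl carbon of a lactone, bonded to C9 and O2. Look at the substituents next. C9 now holds four carbons: the methyl group, the isopropyl group, C5 and C8. C8 holds O2, C9, the fluoromethyl group and its hydrogen. Each of these two ring carbons is a stereocentre, and the product is drawn with a defined configuration at each.

Everything you have just traced belongs to one reaction step and one saddle point. How high is that saddle point?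

No structure was relaxed in a solvent: each number there rests on single points at the gas-phase geometries and is set against the gas phase; energies are electronic, at B3LYP-D3(BJ)/def2-SVP, the barrier counted from the complex of the two partners; 0.5 kcal/mol or less counts as about the same. The calculation finds a barrier of 25.8 kcal/mol in the gas phase. With the conductor-like model, acetonitrile leaves the barrier unchanged to the tenth of a kcal/mol; toluene leaves it unchanged to the tenth of a kcal/mol: both count as about the same as in the gas phase. With SMD, acetonitrile raises the barrier by 0.1 kcal/mol; toluene leaves it unchanged to the tenth of a kcal/mol: both count as about the same as in the gas phase. For each solvent the two continuum models, the conductor-like one and SMD, give barriers within 0.5 kcal/mol of each other. The charges are IAO charges. The labelled atoms are C9 and C5, the two carbons of the ketene's carbon-carbon double bond, and C8 and O2, the carbon and oxygen of the aldehyde's carbonyl group; at them C9-C8 and C5-O2 form, C9-C5 drops to a single bond and C8-O2 drops to a single bond. At the transition state the labelled atoms bear about as much charge, signs aside, as at the reactant end of the path. Of every 100 steps computed alike whose labelled atoms bear about as much charge, signs aside, at the transition state, acetonitrile in the conductor-like model lowers the barrier in 51, leaves it about the same in 33 and raises it in 16: this step is one of the 33 with about the same barrier; in SMD acetonitrile leaves this step's barrier about the same.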